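Let us stand with the reactant, `[H]/[N:8]=[C:1](/N)[C:6](=O)[NH:7]N`, with every bond still as drawn. You see a central carbon, C1, that carries an amino group and is doubly bonded to the imine nitrogen N8, which holds one hydrogen. C1 is also joined to the carbonyl carbon C6. C6 in turn carries its oxygen and the nitrogen N7, and N7 bears a hydrogen and a terminal amino group. That is the whole skeleton.

Now look at the product, `N[C:1]([NH:8][NH:7]N)=[C:6]=O`. What has moved? N7, with its amino group still attached, has left the carbonyl carbon and now sits on N8. So two changes can be read straight from the drawings. N7-N8 forms. N7-C6 breaks. The other two ring bonds adjust as well: C6-C1 rises to a double bond, and C1-N8 drops to a single bond. What remains at C6 is a carbon doubly bonded on both sides, to C1 and to oxygen, while a chain of three nitrogens hangs from C1.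

Count the atoms that take part: C1, C6, N7 and N8. They form a ring of four atoms at the transition state, and N7 travels across that ring from one corner to the other.

Three questions are open. Where on the path does the transition state lie? How high is it? And what do the two bonds of N7 look like there?

You need two conventions to follow the path. For the energies, the level is B3LYP-D3(BJ)/def2-SVP in the gas phase and the energies are given in electronic energy, unless something else is named; a barrier is counted from the minimum at the reactant end of the path. For the bonds, the bond orders are of Wiberg's kind, in the IAO basis.

Does the path have any stop along the way? The calculation finds that the path runs in one stage.

Go now to the top and keep your eye on N7 and its two partners, N8 on one side and C6 on the other. The calculation gives that at 29% of the stretch of the path in which the bonds change the electronic energy at B3LYP-D3(BJ)/def2-SVP in the gas phase is 89.1 kcal/mol above the minimum at the reactant end of the path, with N7-N8 at 1.80 Å (bond order 0.63), N7-C6 at 1.60 Å (0.74). As for the place of the summit, the transition state comes at 29% of the stretch of the path in which the bonds change. And which of the two bonds of N7 has come further there? By the bond orders, at the transition state, N7-C6 is less advanced than N7-N8. If you ask for a marker on each bond, the calculation finds that N7-N8 reaches half of its change at 26% of the stretch of the path in which the bonds change, and that N7-C6 reaches half of its change at 39% of that stretch. How is the summit to be classed as a whole? Here judged by how far the bond changes have come, the transition state is central.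

How high is the climb, then? The calculation gives a barrier of 89.1 kcal/mol in electronic energy above the minimum at the reactant end of the path at B3LYP-D3(BJ)/def2-SVP in the gas phase. A second treatment on the same geometry gives a barrier of 93.0 kcal/mol in electronic energy above the minimum at the reactant end of the path at ωB97M-V/def2-TZVP//B3LYP-D3(BJ)/def2-SVP in the gas phase.

Now walk on to the product end. What is there to look at? Again N7: its distance to the carbonyl carbon that it leaves, and its distance to the nitrogen that it has joined. Look also at the energy that remains. The calculation finds that at 99% of the stretch of the path in which the bonds change the electronic energy at B3LYP-D3(BJ)/def2-SVP in the gas phase is 67.6 kcal/mol above the minimum at the reactant end of the path, with N7-N8 at 1.44 Å (bond order 0.98), N7-C6 at 2.34 Å (0.10).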